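`[CH2:8]=[CH2:6].C[C:1](=[O:3])[O:7][OH:5]>>[CH2:8]1[CH2:6][O:5]1.C[C:1]([OH:3])=[O:7]`

`c1coc([CH:6]=[CH2:8])c1.C[C:1](=[O:3])[O:7][OH:5]>>c1coc([C@@H:6]2[CH2:8][O:5]2)c1.C[C:1]([OH:3])=[O:7]`

Read from left to right, both reactions drawn here are of one class: each is an epoxidation of an alkene by a peracid (the Prilezhaev reaction).

The single change between the two structures is the group on C6: the hydrogen member has a hydrogen atom there, and the 2-furyl member has a 2-furyl group. That group is a five-membered ring of four carbon atoms and one oxygen atom, joined through the carbon next to the ring oxygen. It stands directly on C6, an atom of the reacting double bond that takes on a new bond to O5. In the hydrogen member the alkene is ethene; in the 2-furyl member it is a vinyl group on the furan ring, with C8 as its methylene end. The partner in both is peracetic acid, whose carbonyl carbon C1 bears O3 and a chain running through O7 and O5 to H5. In both members, C8-O5 and C6-O5 form while O5-O7 and O5-H5 break, and H5-O3 forms. C8-C6 drops to a single bond, O7-C1 rises to a double bond, and C1-O3 drops to a single bond. One product is acetic acid, the same for both members. The other is an epoxide of C6, C8 and O5: the parent epoxide for the hydrogen member, and for the 2-furyl member an epoxide that carries the ring on C6.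

Each structure is the one optimised in the gas phase, with the solvent model added by a single-point calculation; the numbers compared are electronic energies at B3LYP-D3(BJ)/def2-SVP; gaps of 1.0 kcal/mol or less are left uncalled; for either member a barrier is the height above the separated molecules.

In the gas phase the barrier is 16.0 kcal/mol for the hydrogen member and 11.4 kcal/mol for the 2-furyl member; the gap is 4.6 kcal/mol, and the lower barrier is the 2-furyl member's.

In a conductor-like polarizable continuum model of toluene, the hydrogen member has a barrier of 14.9 kcal/mol and the 2-furyl member one of 10.3 kcal/mol; the gap is 4.6 kcal/mol, and the lower barrier is the 2-furyl member's.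

Going from the gas phase to the conductor-like model of toluene, the barrier of the hydrogen member moves by -1.1 kcal/mol, that of the 2-furyl member by -1.1 kcal/mol; the gap, the 2-furyl member's barrier less the hydrogen member's, stays at -4.6 kcal/mol: unchanged to the tenth.

Among 549 counted pairs that 402 reactions of the class form, a gap moves by 0.3 kcal/mol in the median where a barrier moves by 0.8 kcal/mol (sizes alone), and by 0.7 kcal/mol or less in eight pairs of ten; where the gap is called in the gas phase, in 388 pairs, the order holds in the conductor-like model of toluene in 357, turns in none and is too close to call in 31; the count takes in this pair too.

When a further pair of the class is taken up, the gap in the conductor-like model of toluene is usually found within 0.7 kcal/mol of the gap in the gas phase; a barrier by itself moves by 0.8 kcal/mol in the median, at least twice as far as a gap (0.3 kcal/mol); how true the continuum model is lies outside these numbers.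

With 0.0 kcal/mol, the move of this pair's gap lies within the allowance of 0.7 kcal/mol; the order of the two holds, with the 2-furyl member the lower in the gas phase as in the conductor-like model of toluene.

How often such an estimate holds was counted on some computed cases of the class; for further cases it may hold less often.

B3LYP-D3(BJ)/def2-SVP puts the gas-phase barriers too low. On the same geometries ωB97M-V/def2-TZVP gives gas-phase barriers of 26.4 kcal/mol for the hydrogen member and 24.3 kcal/mol for the 2-furyl member, though it may overshoot there.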